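`[H]/N=C1/[C-:6](C)[C@@:1](N)(O)[N+:7]1=C`

C1-N7 has to break and C1-C6 has to rise to a double bond in this step: `[H]/N=C1/[C-:6](C)[C@@:1](N)(O)[N+:7]1=C>>[H]/N=C(/[C:6](C)=[C:1](\N)O)[N:7]=C`. The steps of one class all share one pattern of changing bonds between the same elements; in this step a carbon-nitrogen bond breaks and a carbon-carbon single bond becomes a double bond; the members are steps that start from one molecule, taken from a public data set and computed anew. Of a structure only the changing bonds, and which of them have an atom in common, decide on membership; 10 non-hydrogen atoms is the largest member's size.

The reactant is one molecule built on a four-membered ring of three carbons and one nitrogen, with C1, C6 and N7 among the ring atoms. The fourth ring atom is a carbon bonded to C6 and N7, and it carries an imine group outside the ring. C1 is a saturated stereocentre with an amino group and a hydroxyl group on it, and its other two bonds run to C6 and N7. C6 carries a methyl group and the formal negative charge of the drawing. N7 carries the formal positive charge and has a double bond to a methylene group outside the ring. The break opens the ring. The product is a neutral open chain: C1 now bears its amino and hydroxyl groups on a new double bond to C6, and N7 is a neutral nitrogen between the imine carbon and the methylene group.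

The two barriers are taken from the minimum at the reactant end of the path; one level serves throughout, B3LYP-D3(BJ)/def2-SVP in the gas phase, for geometries and harmonic frequencies too; in this class one molecule passes through the saddle point. The zero-point energy is the vibrational energy left at absolute zero; the saddle point's share less the starting point's is added to the electronic barrier. -0.4 kcal/mol: that is the correction of this step, whose barrier is 7.8 kcal/mol in electronic energy and 7.4 kcal/mol with zero-point energy. The class is counted over 74 steps: their median correction is -1.1 kcal/mol, and four in five of them fall between -1.4 kcal/mol and -0.7 kcal/mol; the step told here lies over that range. The rule to carry over: electronic barrier less 1.1 kcal/mol gives the barrier with zero-point energy, within 0.4 kcal/mol for at least four in five counted steps. Applied here the rule yields 6.7 kcal/mol, the calculation 7.4 kcal/mol; that leaves 0.7 kcal/mol, which is outside the margin.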